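`CCS[CH:6]=[CH2:4].FC(F)(F)[C:10](=[O:9])[O:8][OH:5]`

Three bonds have to be made, C4-O5, C6-O5 and H5-O9, and two have to be given up, O5-H5 and O5-O8. The vinyl sulfide `C=CSCC` meets the peracid `[O:9]=[C:10]([O:8][OH:5])C(F)(F)F`. O5 is handed to the two alkene carbons and closes the three-membered ring of `CCS[C@@H:6]1[CH2:4][O:5]1`, while H5 moves to the carbonyl oxygen O9 and leaves the acid `O=C(O)C(F)(F)F`. All of this is drawn as one step, with one saddle point.

How high does that saddle point lie? The answer needs a convention: energies are given in electronic energy at ωB97M-V/def2-TZVP//B3LYP-D3(BJ)/def2-SVP in the gas phase, unless something else is named, and a barrier is counted from the separated molecules. Under that convention the calculation finds a barrier of 14.3 kcal/mol in electronic energy above the separated molecules at ωB97M-V/def2-TZVP//B3LYP-D3(BJ)/def2-SVP in the gas phase.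

What does the vibrational ground state do to this number? With it counted in, the step has a barrier of 14.6 kcal/mol in electronic energy with zero-point energy above the separated molecules at ωB97M-V/def2-TZVP//B3LYP-D3(BJ)/def2-SVP in the gas phase.

And the thermal terms? The next kind of energy yields a barrier of 14.5 kcal/mol in enthalpy above the separated molecules at ωB97M-V/def2-TZVP//B3LYP-D3(BJ)/def2-SVP in the gas phase.

What comes of the step from enthalpy to free energy? Here the same saddle point shows a barrier of 26.2 kcal/mol in free energy (harmonic, 1 atm) above the separated molecules at ωB97M-V/def2-TZVP//B3LYP-D3(BJ)/def2-SVP in the gas phase. As for the size of the move, going from electronic energy to free energy (harmonic, 1 atm) at B3LYP-D3(BJ)/def2-SVP in the gas phase raises the barrier, counted from the separated molecules, by 11.9 kcal/mol.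

How are the softest vibrations to be handled? In the treatment after Grimme, the entropy of each vibration is placed between that of a harmonic oscillator and that of a free rotor, closer to the rotor the softer the vibration is, while zero-point energy and enthalpy stay harmonic. Treated this way, the step has a barrier of 27.7 kcal/mol in free energy (low modes after Grimme, 1 atm) above the separated molecules at ωB97M-V/def2-TZVP//B3LYP-D3(BJ)/def2-SVP in the gas phase.

Which standard state is meant? With the harmonic entropies kept and the other standard state chosen, the computed value is a barrier of 24.4 kcal/mol in free energy (harmonic, 1 M) above the separated molecules at ωB97M-V/def2-TZVP//B3LYP-D3(BJ)/def2-SVP in the gas phase. With both changes made, it is a barrier of 25.8 kcal/mol in free energy (low modes after Grimme, 1 M) above the separated molecules at ωB97M-V/def2-TZVP//B3LYP-D3(BJ)/def2-SVP in the gas phase.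

What do other levels of theory say about the same structures? Side by side, on the geometries optimised at B3LYP-D3(BJ)/def2-SVP, the saddle point's and those of the minima on both sides, the barrier in electronic energy above the separated molecules in the gas phase comes to 2.3 kcal/mol at B3LYP-D3(BJ)/def2-SVP, 3.6 kcal/mol at B3LYP-D3(BJ)/def2-TZVP, 7.8 kcal/mol at PBE0-D3(BJ)/def2-TZVP, 13.9 kcal/mol at ωB97X-D/def2-TZVP and 14.3 kcal/mol at ωB97M-V/def2-TZVP.

How do these stand against the level of the geometry itself? For the same functional, set against B3LYP-D3(BJ)/def2-SVP, B3LYP-D3(BJ)/def2-TZVP//B3LYP-D3(BJ)/def2-SVP raises the barrier, counted from the separated molecules, by 1.3 kcal/mol, both in electronic energy in the gas phase. Next, set against B3LYP-D3(BJ)/def2-SVP, PBE0-D3(BJ)/def2-TZVP//B3LYP-D3(BJ)/def2-SVP raises the barrier, counted from the separated molecules, by 5.5 kcal/mol, both in electronic energy in the gas phase. Finally, set against B3LYP-D3(BJ)/def2-SVP, ωB97X-D/def2-TZVP//B3LYP-D3(BJ)/def2-SVP raises the barrier, counted from the separated molecules, by 11.6 kcal/mol, both in electronic energy in the gas phase.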